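In `C[Si](C)(C)[N:6]=[N+:9]=[N-:3].C/[CH:1]=[CH:5]/[N+](=O)[O-]>>C[Si](C)(C)[N:6]1[N:9]=[N:3][C@H:1](C)[C@H:5]1[N+](=O)[O-]` the bonds that have to be made are N6-C5 and N3-C1. The step drawn here, read from left to right, is a 1,3-dipolar cycloaddition of an azide to an alkene. The left side holds two molecules. The azide `C[Si](C)(C)[N:6]=[N+:9]=[N-:3]` is trimethylsilyl azide, an open chain of three nitrogens: N6 carries the trimethylsilyl group, N9 in the middle carries a formal positive charge, and N3 at the far end carries a formal negative charge. The alkene `C/[CH:1]=[CH:5]/[N+](=O)[O-]` is a nitropropene with its carbon-carbon double bond between C1 and C5; the methyl group on C1 and the nitro group on C5 are drawn on opposite sides of that double bond. The right side holds one molecule, `C[C@H:1]1[N:3]=[N:9][N:6]([Si](C)(C)C)[C@@H:5]1[N+](=O)[O-]`, a triazoline: a five-membered ring of three nitrogens and two carbons. The new bond N6-C5 joins the silyl-bearing nitrogen to the carbon with the nitro group, and the new bond N3-C1 joins the far nitrogen of the chain to the carbon with the methyl group. No pair of atoms is parted in the drawing. N6-N9 drops to a single bond, and C5-C1 drops to a single bond. The formal charges on N9 and N3 are absent from the product, where C1 and C5 are drawn as stereocentres. A single level serves throughout, B3LYP-D3(BJ)/def2-SVP in the gas phase, for geometries and harmonic frequencies too; in this class two molecules become one; for both reaction energies the reactant side's energy is taken off the product side's: a difference between the separate, relaxed molecules of the two sides. This step's reaction energy: -25.4 kcal/mol in electronic energy, -21.8 kcal/mol with zero-point energy; the correction is +3.6 kcal/mol. Every vibration keeps some energy even at absolute zero, its zero-point energy; two molecules end as one, so free motion has turned into further vibrations, and the product side holds more zero-point energy. For the 22,029 computed steps of whatever class in which two molecules become one, the largest with 28 non-hydrogen atoms, the median of the corrections is +4.5 kcal/mol and four in five fall between +3.4 kcal/mol and +5.6 kcal/mol; where no class is known, add 4.5 kcal/mol to the electronic reaction energy and keep a margin of 1.1 kcal/mol. That margin comes from the classes counted, most of them cycloadditions, and holds less often outside them. Set apart as this class, 636 counted steps show a median correction of +4.0 kcal/mol, with +3.6 kcal/mol to +4.5 kcal/mol for four in five; the step told here stands at the lower end of that range. The finer rule puts the reaction energy with zero-point energy of a further step of the class at its electronic reaction energy plus 4.0 kcal/mol, margin 0.5 kcal/mol, that range's farthest reach from its median; the margins told here describe the correction's spread, not the reaction energy's accuracy. For this step the count of molecules alone leads to -20.9 kcal/mol, the calculation to -21.8 kcal/mol: a gap of 0.9 kcal/mol, inside the count's margin of 1.1 kcal/mol. By the class's median, -25.4 kcal/mol plus 4.0 kcal/mol, the estimate for this step is -21.4 kcal/mol: a gap of 0.4 kcal/mol to the computed -21.8 kcal/mol, inside the class's margin of 0.5 kcal/mol; of the two the class's rule lands nearer.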